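The reaction as drawn is `[H]/N=[C:2](\[O:1]C)[CH3:5].NC[CH:9]=[CH2:4]>>N=[C:2]=[CH2:5].C[O:1][CH:9](CN)[CH3:4]`. In `[H]/N=[C:2](/[CH3:5])[O:1]C`, C2 carries three groups: the methoxy group through O1, the imine nitrogen, and the methyl group whose carbon is C5 and whose hydrogen H5 is the one that moves. In `[CH2:4]=[CH:9]CN`, C9 is doubly bonded to the methylene end C4 and carries the aminomethyl group. Comparing the two sides, C4-H5 and C9-O1 form, while C5-H5 and C2-O1 break. C5-C2 rises to a double bond, and C9-C4 drops to a single bond. The methoxy group thus passes from C2 to C9, and H5 passes from C5 to C4. In `[CH2:5]=[C:2]=N`, C2 carries two double bonds, one to C5 and one to nitrogen; in `C[O:1][CH:9]([CH3:4])CN`, C9 bears the methoxy group, and C4 is now a methyl group. At the saddle point the reacting atoms form a ring of six atoms: C2, O1, C9, C4, H5 and C5. The saddle point and the minima on both sides were optimised at B3LYP-D3(BJ)/def2-SVP; M06-2X/def2-TZVP and ωB97M-V/def2-TZVP are single points on those geometries. How high is the barrier at each of these levels, and what does each single-point level do to the number from the geometry's own level? What energy separates the two sides of the step?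

The level is B3LYP-D3(BJ)/def2-SVP in the gas phase and the energies are given in electronic energy, unless something else is named; a barrier is counted from the separated molecules. The shifts come at the start, with the two single-point levels taken in turn. Set against B3LYP-D3(BJ)/def2-SVP, M06-2X/def2-TZVP//B3LYP-D3(BJ)/def2-SVP raises the barrier, counted from the separated molecules, by 8.9 kcal/mol, both in electronic energy in the gas phase. Set against B3LYP-D3(BJ)/def2-SVP, ωB97M-V/def2-TZVP//B3LYP-D3(BJ)/def2-SVP raises the barrier, counted from the separated molecules, by 8.5 kcal/mol, both in electronic energy in the gas phase. The barriers themselves come next, in the same order of levels. Keeping the structures of the saddle point and of the minima on both sides as B3LYP-D3(BJ)/def2-SVP gave them, the barrier in electronic energy above the separated molecules in the gas phase is 66.1 kcal/mol at B3LYP-D3(BJ)/def2-SVP, 75.0 kcal/mol at M06-2X/def2-TZVP and 74.6 kcal/mol at ωB97M-V/def2-TZVP.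

The remaining question concerns the two sides of the step. The calculation arrives at a 16.5 kcal/mol reaction energy in electronic energy between the separate, relaxed molecules of the two sides at B3LYP-D3(BJ)/def2-SVP in the gas phase. The next level in the order gives a 15.8 kcal/mol reaction energy in electronic energy between the separate, relaxed molecules of the two sides at M06-2X/def2-TZVP//B3LYP-D3(BJ)/def2-SVP in the gas phase. The remaining level yields a 16.3 kcal/mol reaction energy in electronic energy between the separate, relaxed molecules of the two sides at ωB97M-V/def2-TZVP//B3LYP-D3(BJ)/def2-SVP in the gas phase.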